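A: The forecaster could see the structures, the bonds that change, the level, the medium and what was asked; it could not see a single number of the calculation. The step as drawn is `O=[c:7]1[o:2][c:1](-c2ccc(-c3ccco3)cc2)[n:8][s:4]1>>O=[C:7]=[O:2].c1coc(-c2ccc([C:1]#[N+:8][S-:4])cc2)c1`. As drawn, from left to right, this step is a loss of carbon dioxide from a 1,3,4-oxathiazol-2-one to a nitrile sulfide.

B: What can be read off the drawing?

A: The ring has five atoms: O2, C1, N8, S4 and C7. C1 carries a benzene ring with a furyl group at its para position, and C7 carries an exocyclic oxygen. C1-O2 and S4-C7 break, no bond forms, C7-O2 rises to a double bond, and C1-N8 rises to a triple bond.

B: What did the forecaster make of the carbon end?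

A: It reasoned that the aryl ring and its furyl group could donate into C1 as that carbon became the electrophilic end of the new fragment. The forecaster expected this to ease the C1-O2 cleavage.

B: And the sulfur end?

A: The forecaster thought S4-C7 would be the longer of the two stretched bonds at the transition state because bonds to sulfur would be long to begin with.

B: How high did it pitch the barrier?

A: The forecaster reasoned that rings of this type would need sustained heating to fall apart. It judged that the electron-rich substituent would take a little off that demand.

B: And the shape of the saddle point?

A: The forecaster pictured a transition state at the middle of the path. It reasoned that bond orders would have shifted substantially and that neither fragment would yet have its final linear shape.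

B: Now the calculation. Start with the carbon end.

A: The optimised reactant has a C1-O2 distance of 1.37 Å at the reactant end of the path, and the saddle point has a C1-O2 distance of 2.05 Å at the transition state. The forecast of 1.95 Å for C1-O2 was 0.10 Å too short, which counts as a hit.

B: The sulfur end?

A: Here the reactant has an S4-C7 distance of 1.79 Å at the reactant end of the path, and the saddle point has an S4-C7 distance of 2.19 Å at the transition state. The forecast of 2.35 Å for S4-C7 was 0.16 Å too long.

B: How far have the bonds come at that point?

A: Bond orders are Wiberg bond orders in the IAO basis and charges are IAO charges, at B3LYP-D3(BJ)/def2-SVP. The saddle point has C1-O2 with a bond order of 0.27 at the transition state and S4-C7 with a bond order of 0.52. It also has C1-N8 with a bond order of 2.21 and C7-O2 with a bond order of 1.55. C1-O2 stands at 74% of its change in bond order, and S4-C7 stands at 50% of its change in bond order. On average the two breaking bonds stand at 62% of their change in bond order. The calculation assigns it a synchronicity of 0.80 at the transition state. The blind forecast that the transition state would be central does not hold: this is a late transition state.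

B: Do the two breaking bonds change together?

A: Along the path the bonds change in one stage, and along the path C1-O2 changes before S4-C7. At the transition state, C1-O2 is further along than S4-C7.

B: What happens to the charges?

A: The calculation has -0.30 e on O2 at the reactant end of the path and -0.43 e on O2 at the transition state. Next to these stand 0.35 e on S4 at the reactant end of the path and 0.11 e on S4 at the transition state.

B: How high is the climb, then?

A: Barriers are counted from the minimum at the reactant end of the path; unless something else is named they are given in free energy (harmonic, 1 atm), in the gas phase, at ωB97X-D/def2-TZVP//B3LYP-D3(BJ)/def2-SVP. The calculation arrives at a reaction energy in free energy (harmonic, 1 atm) between the minima at the two ends of the path at ωB97X-D/def2-TZVP//B3LYP-D3(BJ)/def2-SVP in the gas phase that comes to 7.7 kcal/mol.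

B: What does the medium do?

A: Going from the gas phase to the SMD (solvation model based on density) continuum model of acetonitrile at B3LYP-D3(BJ)/def2-SVP, in electronic energy, lowers the barrier, counted from the reactant at its lowest located minimum, by 1.6 kcal/mol. Going from the gas phase to the SMD (solvation model based on density) continuum model of toluene at B3LYP-D3(BJ)/def2-SVP, in electronic energy, moves the barrier, counted from the reactant at its lowest located minimum, by 1.0 kcal/mol, which counts as about the same.

B: And across the levels of theory?

A: With the saddle point and the minima on both sides kept as optimised at B3LYP-D3(BJ)/def2-SVP, the barrier in free energy (harmonic, 1 atm) above the minimum at the reactant end of the path in the gas phase comes to 30.0 kcal/mol at B3LYP-D3(BJ)/def2-SVP, 30.4 kcal/mol at B3LYP-D3(BJ)/6-31G(d), 37.5 kcal/mol at M06-2X/6-31G(d), 37.0 kcal/mol at PBE0-D3(BJ)/def2-TZVP and 37.2 kcal/mol at ωB97X-D/def2-TZVP. The blind forecast of 31.0 kcal/mol for the barrier in free energy (harmonic, 1 atm) above the minimum at the reactant end of the path at ωB97X-D/def2-TZVP//B3LYP-D3(BJ)/def2-SVP in the gas phase was 6.2 kcal/mol too low.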